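The ring of `O=[c:8]1[o:1][c:6](-c2ccccc2F)[n:9][s:5]1` has five members. A phenyl group stands on C6, and this phenyl ring bears a fluorine on the carbon next to its point of attachment. C6 is bonded to O1 and to N9, and N9 is bonded to S5. C8 lies between O1 and S5 and carries the exocyclic carbonyl oxygen. The step as drawn is `O=[c:8]1[o:1][c:6](-c2ccccc2F)[n:9][s:5]1>>O=[C:8]=[O:1].Fc1ccccc1[C:6]#[N+:9][S-:5]`.

As drawn, from left to right, this step is a loss of carbon dioxide from a 1,3,4-oxathiazol-2-one to a nitrile sulfide.

Two ring bonds break in this step, C6-O1 and S5-C8. C8-O1 rises to a double bond, and C6-N9 is drawn as a triple bond in the product.

The forecaster pictured both ring bonds breaking at once. It reasoned that the aryl ring on C6 should delocalize the dipolar charge of the product and lower both the barrier and the reaction energy. The forecaster argued that the new carbon-oxygen double bond of carbon dioxide should pay for part of the ring bonds lost. It expected the nitrile sulfide to remain a high-energy species, and it concluded that the step should be uphill in electronic energy.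

How high, then, is the saddle point between the two sides? Energies are given in electronic energy at ωB97M-V/def2-TZVP//B3LYP-D3(BJ)/def2-SVP in the gas phase, unless something else is named, and a barrier is counted from the reactant at its lowest located minimum. The saddle point stands at a barrier of 39.8 kcal/mol in electronic energy above the reactant at its lowest located minimum at ωB97M-V/def2-TZVP//B3LYP-D3(BJ)/def2-SVP in the gas phase. The blind forecast of 33.0 kcal/mol for the barrier in electronic energy above the reactant at its lowest located minimum at ωB97M-V/def2-TZVP//B3LYP-D3(BJ)/def2-SVP in the gas phase lies 6.8 kcal/mol under the calculated value.

The same structures can be carried through other levels of theory. On the geometries optimised at B3LYP-D3(BJ)/def2-SVP, the saddle point's and those of the minima on both sides, the barrier in electronic energy above the reactant at its lowest located minimum in the gas phase comes to 32.2 kcal/mol at B3LYP-D3(BJ)/def2-SVP, 36.6 kcal/mol at M06-2X/6-311+G(d,p), 39.8 kcal/mol at M06-2X/6-31G(d) and 39.8 kcal/mol at ωB97M-V/def2-TZVP. Each of these values can also be set against the level that supplied the geometries. Going from B3LYP-D3(BJ)/def2-SVP to M06-2X/6-311+G(d,p)//B3LYP-D3(BJ)/def2-SVP, in electronic energy in the gas phase, raises the barrier, counted from the reactant at its lowest located minimum, by 4.4 kcal/mol. The second comparison concerns the other basis set. Going from B3LYP-D3(BJ)/def2-SVP to M06-2X/6-31G(d)//B3LYP-D3(BJ)/def2-SVP, in electronic energy in the gas phase, raises the barrier, counted from the reactant at its lowest located minimum, by 7.6 kcal/mol.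

Continuum solvent comes last, with two models for each of two media. Going from the gas phase to a conductor-like polarizable continuum model of acetonitrile at B3LYP-D3(BJ)/def2-SVP, in electronic energy, moves the barrier, counted from the reactant at its lowest located minimum, by 0.4 kcal/mol, which counts as about the same, and going from the gas phase to the SMD (solvation model based on density) continuum model of acetonitrile at B3LYP-D3(BJ)/def2-SVP, in electronic energy, moves the barrier, counted from the reactant at its lowest located minimum, by 0.6 kcal/mol, which counts as about the same. The second medium receives the same treatment. Going from the gas phase to a conductor-like polarizable continuum model of toluene at B3LYP-D3(BJ)/def2-SVP, in electronic energy, moves the barrier, counted from the reactant at its lowest located minimum, by 0.1 kcal/mol, which counts as about the same, and going from the gas phase to the SMD (solvation model based on density) continuum model of toluene at B3LYP-D3(BJ)/def2-SVP, in electronic energy, moves the barrier, counted from the reactant at its lowest located minimum, by 0.5 kcal/mol, which counts as about the same.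

What remains is where the step leads. The path closes with a reaction energy in electronic energy between the minima at the two ends of the path at B3LYP-D3(BJ)/def2-SVP in the gas phase that comes to 6.0 kcal/mol. Its two ends also show a reaction energy in electronic energy between the minima at the two ends of the path at ωB97M-V/def2-TZVP//B3LYP-D3(BJ)/def2-SVP in the gas phase that comes to 15.3 kcal/mol. Full separation gives a reaction energy in electronic energy between the separate, relaxed molecules of the two sides at ωB97M-V/def2-TZVP//B3LYP-D3(BJ)/def2-SVP in the gas phase that comes to 19.8 kcal/mol. The blind forecast of 12.0 kcal/mol for the reaction energy in electronic energy between the separate, relaxed molecules of the two sides at ωB97M-V/def2-TZVP//B3LYP-D3(BJ)/def2-SVP in the gas phase lies 7.8 kcal/mol under the calculated value.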